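Notes for later. Start at the reactant end of the path, before any bond has started to change: one molecule, one open chain, no ring anywhere. As drawn, the step is `CO/[CH:1]=[CH:4]/COC/[CH:3]=[C:5](\C(F)(F)F)[CH:6]=[CH2:8]>>CO[C@H:1]1[CH2:8][CH:6]=[C:5](C(F)(F)F)[C@H:3]2COC[C@@H:4]21`. The step drawn here, read from left to right, is an intramolecular Diels-Alder reaction.

Read the chain from the methoxy end. The methoxy oxygen is bonded to C1, and C1 has a double bond to C4: this pair is the dienophile. Each of its two carbons has one hydrogen. C1 also bears the methoxy group, and C4 bears the tether. The tether is three atoms long: a methylene, an oxygen, a methylene. It ends on C3, where the diene starts. C3 has a double bond to C5, C5 has a single bond to C6, and C6 has a double bond to C8, the terminal methylene end. The trifluoromethyl group stands on C5, an inner carbon of the diene, right next to C3 and C6. C3 has one hydrogen and the tether, and C6 has one hydrogen.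

Now the bonds. Two bonds form. C8-C1 forms between the methylene end and the carbon with the methoxy group. C3-C4 forms between the two carbons that carry the ends of the tether. C1-C4 drops to a single bond. C5-C3 drops to a single bond, and C8-C6 drops to a single bond too. C6-C5 rises to a double bond. No bond breaks outright in this step.

The product, `CO[C@H:1]1[CH2:8][CH:6]=[C:5](C(F)(F)F)[C@H:3]2COC[C@H:4]12`, is bicyclic. Its six-membered carbocycle runs C1, C8, C6, C5, C3, C4. Its five-membered ring runs from C3 through the methylene, the oxygen and the second methylene to C4, and the tether is now part of that ring. The two rings share C3-C4. Going round the carbocycle, two atoms lie between C1 and C5 in either direction. The methoxy group stays on C1 and the trifluoromethyl group stays on C5, now a carbon of the ring's one double bond. C8 is a methylene inside the ring, bonded to C1 and C6. C1, C3 and C4 each keep one hydrogen and are drawn as stereocentres.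

How far a bond has come means the share that it has made of its change in Wiberg bond order between the path's two ends; energies are electronic, at B3LYP-D3(BJ)/def2-SVP, in the gas phase, counted from the minimum at the reactant end of the path. 21.9 kcal/mol up to the saddle point, -32.5 kcal/mol from end to end of the path. The saddle point in numbers: C8-C1 2.42 Å (bond order 0.29) and C3-C4 2.05 Å (bond order 0.45). There the two forming bonds have come 37% of their way on the mean; in its class, 166 steps computed alike, the median is 35% and eight of ten lie between 33% and 38%: this step lies at the upper edge of that span. Cut in two at their median reaction energy, -36.3 kcal/mol, these steps part so: the more downhill half has its saddle points at a median of 34%, the other half at 37%: in this class the bonds have come less far at the saddle points of the more downhill steps; this step is of the less downhill half. Taken class by class, 87 classes computed alike: the classes' saddle points lie at a median of 27% in the third with the most downhill median reaction energies (-107.9 kcal/mol to -31.5 kcal/mol), 39% in the middle third, 51% in the third at the uphill end (-9.5 kcal/mol to +39.7 kcal/mol); this step's class, at -36.3 kcal/mol, belongs to the first third; for related steps textbooks know this direction, the more downhill the earlier the saddle point, as the Hammond postulate.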